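The reactant is `COCC(=O)[N:4]=[S@@:3](c1ccccc1)[CH2:5][CH3:7]`, in which S3 carries three groups: a phenyl group, the nitrogen N4 and an ethyl group attached through its methylene carbon C5. N4 is bonded to S3 and to the carbonyl carbon of a methoxyacetyl group. Counted from S3, C5 is the alpha carbon and C7 the beta carbon. C5 carries two hydrogens and C7 three, H7 among them, with no other substituent on either carbon. The whole step is drawn as `COCC(=O)[N:4]=[S@@:3](c1ccccc1)[CH2:5][CH3:7]>>[CH2:7]=[CH2:5].COCC(=O)[NH:4][S:3]c1ccccc1`. The step drawn here, read from left to right, is a syn elimination of a sulfilimine over five centres, the nitrogen taking the beta hydrogen, giving an alkene and a sulfenamide.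

H7 passes from C7 to N4: H7-C7 breaks and H7-N4 forms. C5-S3 breaks in the same step, and the ethyl fragment leaves the sulfur. C7-C5 rises to a double bond, giving ethene, `[CH2:7]=[CH2:5]`. In the other product, `COCC(=O)[NH:4][S:3]c1ccccc1`, S3 has two neighbours, the phenyl group and N4, where the reactant gave it three. N4 now has three neighbours: the carbonyl carbon, S3 and the former H7. The sulfur-nitrogen bond, drawn double in the reactant, is drawn single in the sulfenamide. The reactant is drawn with a defined configuration at S3, and the sulfur of the sulfenamide is drawn with none.

The level is B3LYP-D3(BJ)/def2-SVP throughout, and the kind of energy is electronic; no structure was relaxed in a solvent model: each such model acts on the gas-phase geometries as they are; each barrier stands above the reactant at its lowest located minimum. For this step the calculation gives a barrier of 23.8 kcal/mol in the gas phase and of 25.0 kcal/mol in a conductor-like polarizable continuum model of acetonitrile; the shift with the change of medium is +1.2 kcal/mol. With 75 steps of this class counted, the shift of the barrier has +3.2 kcal/mol as its median and +1.2 kcal/mol to +4.6 kcal/mol as the span of eight in ten; this step, itself counted, lies at the lower edge of that span. Should a further step of the class come up, the barrier in the conductor-like model of acetonitrile is estimated as the one in the gas phase plus 3.2 kcal/mol, plus or minus 2.0 kcal/mol, the span's greatest distance from the median; the margin is as wide as the shift scatters in the class and says nothing of a model's accuracy; at 2.0 kcal/mol the margin is over half of the median's 3.2 kcal/mol: the rule says which way the barrier shifts rather than how far. Carried out on this step, the rule gives 23.8 kcal/mol plus 3.2 kcal/mol, that is 27.0 kcal/mol; the barrier computed in the conductor-like model of acetonitrile is 25.0 kcal/mol; the gap, 2.0 kcal/mol, lies inside the margin; with nothing added the gap would be 1.2 kcal/mol: on this step the rule does worse than leaving the barrier as it is. On the same geometries the more reliable ωB97M-V/def2-TZVP gives this step a gas-phase barrier of 34.2 kcal/mol.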